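The amine borane `[BH3-:5][NH3+:9]` carries hydrogens on both of its joined atoms, B5 and N9, and the imine `C/[CH:7]=[N:1]/c1ccc(F)cc1` carries a methyl group on C7 and a para-fluorophenyl ring on N1. The step as drawn is `[BH3-:5][NH3+:9].C/[CH:7]=[N:1]/c1ccc(F)cc1>>[BH2:5][NH2:9].C[CH2:7][NH:1]c1ccc(F)cc1`. The step drawn here, read from left to right, is a transfer of two hydrogens from an amine borane to an imine. In the amine borane, B5 bears three hydrogens, H5 among them, and a formal negative charge, while N9 bears three hydrogens, H9 among them, and a formal positive charge. In the imine, C7 bears one hydrogen and is joined to N1 by a double bond, and N1 bears no hydrogen. H9 passes from N9 to N1, so H9-N9 breaks and H9-N1 forms. H5 passes from B5 to C7, so B5-H5 breaks and H5-C7 forms. C7-N1 drops to a single bond. In the product `[BH2:5][NH2:9]`, B5 and N9 each bear two hydrogens and no formal charge; in the secondary amine `C[CH2:7][NH:1]c1ccc(F)cc1`, C7 now bears two hydrogens and N1 bears one.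
Electronic energies in the gas phase, barriers from the separated molecules; both levels on geometries from B3LYP-D3(BJ)/def2-SVP. 8.0 kcal/mol at M06-2X/def2-TZVP, 10.2 kcal/mol at ωB97M-V/def2-TZVP: this step's barrier moves by +2.2 kcal/mol between the two. Eight of ten of the 73 steps of its class computed alike show a move between +1.0 kcal/mol and +2.2 kcal/mol, with a median of +1.6 kcal/mol: this step lies at the upper edge of that span. What carries over to a next step computed alike is the barrier at M06-2X/def2-TZVP plus the class's median, with an allowance of 0.6 kcal/mol, as an estimate of the barrier at ωB97M-V/def2-TZVP: it held in eight of ten or more of these steps. This step's own barriers, 8.0 kcal/mol at M06-2X/def2-TZVP and 10.2 kcal/mol at ωB97M-V/def2-TZVP, differ by 2.2 kcal/mol; once the median is added the distance is 0.6 kcal/mol (the sum: 9.6 kcal/mol): within the allowance. This step belongs to the 73 steps counted.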